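The step as drawn is `C1C[C:2](=[O+:6][O-:1])C1.COCC[OH:5]>>COCC[O:5][C:2]1([O:6][OH:1])CCC1`. As drawn, from left to right, this step is an addition of the O-H bond of a single water or alcohol molecule across a carbonyl oxide, computed in the gas phase.

C2 is a member of a four-membered carbocycle and carries two ring methylene groups; its remaining bond is the double bond to O6. O6 bears a formal positive charge and is joined to O1, which bears a formal negative charge. The alcohol is the monomethyl ether of ethylene glycol: its hydroxyl oxygen O5 carries H5 and a two-carbon chain that ends in a methoxy group. The product side shows a single neutral molecule, in which C2 is a ring carbon bonded to two oxygen atoms. One of them is O5, now an ether oxygen between C2 and the methoxyethyl chain. The other is O6, which belongs to a hydroperoxy group made up of O6, O1 and H5. C2-O5 is a new bond, and O1-H5 is a new bond. O5-H5 breaks: H5 passes from O5 to O1. C2-O6 drops to a single bond. Neither O6 nor O1 bears a formal charge on the product side.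

The comparison is of electronic energies in the gas phase; each reaction energy is taken between the separate, relaxed molecules of the two sides; one set of geometries, optimised at B3LYP-D3(BJ)/def2-SVP, serves both levels. From B3LYP/def2-SVP to B3LYP-D3(BJ)/def2-SVP this step's reaction energy goes from -48.6 kcal/mol to -55.4 kcal/mol, a shift of -6.8 kcal/mol. In this class, with 124 steps counted, the median shift is -4.9 kcal/mol, with eight of ten between -6.9 kcal/mol and -2.9 kcal/mol; this step is among those counted and lies inside that span. For a further step of this class, the estimate of the reaction energy at B3LYP-D3(BJ)/def2-SVP is the value at B3LYP/def2-SVP less 4.9 kcal/mol, allowing 2.0 kcal/mol, as far as that span reaches from the median; what the margin covers is the shift's spread among the counted steps, not the error of either level. This step by the rule: -48.6 kcal/mol less 4.9 kcal/mol comes to -53.5 kcal/mol, against -55.4 kcal/mol at B3LYP-D3(BJ)/def2-SVP, a gap of 1.9 kcal/mol, inside the margin; without the median shift the two values lie 6.8 kcal/mol apart.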